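Start with the drawing: `COC(=O)[C:3]1=[C:2](c2ccccc2Cl)[C@@H:4]2O[C@H:6]1[CH:9]=[CH:7]2>>COC(=O)[C:3]#[C:2]c1ccccc1Cl.o1[cH:4][cH:7][cH:9][cH:6]1`. Look at the left-hand molecule. C3 carries the ester group, and C2 carries a benzene ring with a chlorine atom on the ring carbon next to the point of attachment. C3 and C2 are joined by a double bond. What sits next to them? C3 is bonded to C6, and C2 is bonded to C4. Those two carbons each carry a hydrogen and are bridged by a single oxygen atom. They are also linked through C7 and C9, which share a second double bond.

Which bonds have to go? Compare the two sides. On the right, C3 and C2 stand in a triple bond, with the ester group and the chlorine-bearing ring at its ends. C4, C7, C9 and C6 sit with the oxygen in a five-membered ring. So two bonds break, C4-C2 and C6-C3. As drawn, from left to right, this step is a retro-Diels-Alder loss of an alkyne from a 7-oxanorbornadiene to a furan.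

The saddle point and the minima on both sides were optimised at B3LYP-D3(BJ)/def2-SVP, and each other level here is a single point on those geometries. So what do you want to know? How high is the barrier at that level, and what number does each other level give for this one saddle point? And what about the reaction energy between the two sides? The level is B3LYP-D3(BJ)/def2-SVP in the gas phase and the energies are given in electronic energy, unless something else is named; a barrier is counted from the reactant at its lowest located minimum.

For the step as optimised, the calculation gives a barrier of 32.9 kcal/mol in electronic energy above the reactant at its lowest located minimum at B3LYP-D3(BJ)/def2-SVP in the gas phase. Swap the basis set alone, and you have a barrier of 33.7 kcal/mol in electronic energy above the reactant at its lowest located minimum at B3LYP-D3(BJ)/6-31G(d)//B3LYP-D3(BJ)/def2-SVP in the gas phase. Take a second functional on that basis set, and you have a barrier of 38.5 kcal/mol in electronic energy above the reactant at its lowest located minimum at M06-2X/6-31G(d)//B3LYP-D3(BJ)/def2-SVP in the gas phase. A third functional, on the first basis set, gives a barrier of 38.4 kcal/mol in electronic energy above the reactant at its lowest located minimum at PBE0-D3(BJ)/def2-SVP//B3LYP-D3(BJ)/def2-SVP in the gas phase.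

Now take the two sides as separate molecules. The geometry's own level gives a reaction energy in electronic energy between the separate, relaxed molecules of the two sides at B3LYP-D3(BJ)/def2-SVP in the gas phase that comes to 17.4 kcal/mol. With the basis set swapped, you have a reaction energy in electronic energy between the separate, relaxed molecules of the two sides at B3LYP-D3(BJ)/6-31G(d)//B3LYP-D3(BJ)/def2-SVP in the gas phase that comes to 19.1 kcal/mol. The second functional gives a reaction energy in electronic energy between the separate, relaxed molecules of the two sides at M06-2X/6-31G(d)//B3LYP-D3(BJ)/def2-SVP in the gas phase that comes to 20.3 kcal/mol. The third functional gives a reaction energy in electronic energy between the separate, relaxed molecules of the two sides at PBE0-D3(BJ)/def2-SVP//B3LYP-D3(BJ)/def2-SVP in the gas phase that comes to 25.9 kcal/mol.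

Now for the shifts in the barrier, each set against the geometry's own level, in the same order. For the swap of basis set, in electronic energy in the gas phase, the change from B3LYP-D3(BJ)/def2-SVP to B3LYP-D3(BJ)/6-31G(d)//B3LYP-D3(BJ)/def2-SVP moves the barrier, counted from the reactant at its lowest located minimum, by 0.8 kcal/mol, which counts as about the same. For the second functional, in electronic energy in the gas phase, the change from B3LYP-D3(BJ)/def2-SVP to M06-2X/6-31G(d)//B3LYP-D3(BJ)/def2-SVP raises the barrier, counted from the reactant at its lowest located minimum, by 5.6 kcal/mol. For the third functional, in electronic energy in the gas phase, the change from B3LYP-D3(BJ)/def2-SVP to PBE0-D3(BJ)/def2-SVP//B3LYP-D3(BJ)/def2-SVP raises the barrier, counted from the reactant at its lowest located minimum, by 5.5 kcal/mol.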